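Student: How far does the barrier of this step get corrected, and what margin do I keep on a further step like it?

Tutor: Two methyl groups sit at one end of this drawing, and a hydroxyl group with two amino groups sits at the other: `C[C:7](C)=[N:5][C:1](N)(O)[NH2:9]>>C[C:7](C)(/[N:5]=[C:1](/N)O)[NH2:9]`. What changes in this step is this: a carbon-nitrogen bond forms, a carbon-nitrogen bond breaks, a carbon-nitrogen single bond becomes a double bond and a carbon-nitrogen double bond becomes a single bond; the class of this step holds steps that start from one molecule, taken from a public data set and computed anew, that share one pattern of such changes with it. Membership goes by the changing bonds and by which of them share an atom, not by what else the molecule bears; the largest member has 10 non-hydrogen atoms.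

In the reactant, C7 carries the two methyl groups and a double bond to N5. N5 bears no hydrogen and is joined to C1 by a single bond. C1 is a saturated carbon with four heteroatoms on it: N5, the hydroxyl oxygen, the amino nitrogen N9 and a further amino nitrogen. N9 bears two hydrogens. C7-N9 forms, a new bond between that amino nitrogen and the methyl-bearing carbon. C1-N9 breaks. C7-N5 drops to a single bond, and C1-N5 rises to a double bond. At the saddle point the reacting atoms C1, N5, C7 and N9 form a ring of four atoms. What is new in the product: C7 bears N9 as an amino group and N5 through a single bond, and C1 carries a double bond to N5 beside its hydroxyl and remaining amino group.

In this class one molecule passes through the saddle point; its barriers here are measured from the minimum at the reactant end of the path, at B3LYP-D3(BJ)/def2-SVP, gas phase, on that level's own geometries and harmonic frequencies. No vibration is ever at rest; what all of them keep at absolute zero is the zero-point energy, and its change enters the barrier. This step's barrier goes from 47.0 kcal/mol in electronic energy to 46.0 kcal/mol with zero-point energy: by -1.0 kcal/mol. In the 99 steps counted for this class the median correction is -1.6 kcal/mol, four in five from -2.5 kcal/mol to -0.8 kcal/mol; this step's correction lies inside that range. With 1.6 kcal/mol taken off, the electronic barrier met the barrier with zero-point energy within 0.9 kcal/mol in at least four of five counted steps; the same serves for a further step of the class. Tried on this step: 47.0 kcal/mol with 1.6 kcal/mol taken off comes to 45.4 kcal/mol; the calculation gives 46.0 kcal/mol: 0.6 kcal/mol off, inside the margin.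

How often such an estimate holds was counted on some computed cases of the class; for further cases it may hold less often.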